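Look at `Br[C:8]#[N+:6][O-:3].C/[CH:7]=[N:1]/c1ccccc1>>C[C@@H:7]1[O:3][N:6]=[C:8](Br)[N:1]1c1ccccc1` and start with what sits at the reacting atoms. On the left you have two molecules. In the first, C8 carries a bromine atom and a triple bond to N6, and N6 carries O3; the formal charges are plus on N6 and minus on O3. In the second, C7 carries a methyl group and one hydrogen and is joined by a double bond to N1, and N1 carries a phenyl ring. The step drawn here, read from left to right, is a 1,3-dipolar cycloaddition of a nitrile oxide to an imine.

What do you find on the right? One molecule, with a five-membered ring that runs through C7, O3, N6, C8 and N1. Which bonds are new? C8-N1 forms, joining the carbon that bears bromine to the nitrogen that bears the phenyl ring. O3-C7 forms as well, joining the oxygen to the carbon that bears the methyl group. What has become of the multiple bonds you started with? N1-C7 drops to a single bond, and C8-N6, triple on the left, is drawn double on the right. Where are the formal charges? The product is drawn with none. And C7? It now has four different neighbours, O3, N1, the methyl carbon and the hydrogen, and the product is drawn with one defined configuration at that centre.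

Each reaction energy is taken between the separate, relaxed molecules of the two sides; all energies are electronic energies in the gas phase; both levels are run on one set of geometries, from B3LYP-D3(BJ)/def2-SVP. This step's reaction energy is -46.9 kcal/mol at M06-2X/def2-TZVP and -50.0 kcal/mol at ωB97M-V/def2-TZVP, a shift of -3.1 kcal/mol. In this class, with 74 steps counted, the shift has its median at -2.8 kcal/mol; -3.5 kcal/mol to -1.8 kcal/mol holds eight of ten; this step is among those counted and lies inside that span. With a further step of this class in hand, the class's rule gives its reaction energy at ωB97M-V/def2-TZVP as the one at M06-2X/def2-TZVP less 2.8 kcal/mol, give or take 1.0 kcal/mol, that span's farthest reach from its median; the margin is on the shift between the two levels alone, not on how accurate either level is. This step by the rule: -46.9 kcal/mol less 2.8 kcal/mol comes to -49.7 kcal/mol; the calculation at ωB97M-V/def2-TZVP has -50.0 kcal/mol; 0.3 kcal/mol apart, inside the margin.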